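`C[c:4]1[n:11][n:6][cH:7][n:5][n:8]1.O=[N+]([O-])/[CH:1]=[CH:3]/C(F)(F)F>>C[C@:4]12[N:11]=[N:6][C@H:7]([N:5]=[N:8]1)[C@H:1]([N+](=O)[O-])[C@H:3]2C(F)(F)F`

`C[c:4]1[n:11][n:6][cH:7][n:5][n:8]1.CC/[CH:3]=[CH:1]/[N+](=O)[O-]>>CC[C@H:3]1[C@@:4]2(C)[N:11]=[N:6][C@H:7]([N:5]=[N:8]2)[C@@H:1]1[N+](=O)[O-]`

Read from left to right, both reactions drawn here are of one class: each is a Diels-Alder reaction of an azine with an alkene or allene.

The single change between the two structures is the group on C3: a trifluoromethyl group in the trifluoromethyl member, an ethyl group in the ethyl member. The azine partner, the same in both, is a tetrazine: a six-membered ring of four nitrogen atoms and two carbon atoms, in the ring sequence C4, N11, N6, C7, N5, N8. C4 carries a methyl group, C7 carries a hydrogen, and these two carbons stand opposite each other across the ring. The alkene partner is a nitroalkene with the double bond C3-C1; C1 carries the nitro group and a hydrogen, and C3 carries a hydrogen and the varied group. In both members two bonds form, C4-C3 and C7-C1, and no bond breaks outright. The varied group therefore stands directly on an atom of a new bond. C3-C1 drops to a single bond. In the ring, C4-N8, C4-N11, N5-C7 and N6-C7 drop to single bonds, and N8-N5 and N11-N6 rise to double bonds. Each product is a bicyclic molecule with C4 and C7 as bridgeheads, linked by three two-atom bridges: N11-N6, N8-N5 and C3-C1. All four nitrogen atoms remain in the product.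

The two barriers have the same kind of zero: the separated molecules; electronic energy and the gas phase apply to every barrier here; at 1.0 kcal/mol or less a gap counts as too close to call; the geometries come from B3LYP-D3(BJ)/def2-SVP for both levels.

At B3LYP-D3(BJ)/def2-SVP, the trifluoromethyl member has a barrier of 14.0 kcal/mol and the ethyl member one of 14.0 kcal/mol, alike to the tenth and so too close to call.

At ωB97M-V/def2-TZVP the barrier is 19.2 kcal/mol for the trifluoromethyl member and 18.0 kcal/mol for the ethyl member: the ethyl member has the lower barrier, by 1.2 kcal/mol.

With the change of level the trifluoromethyl member's barrier moves by +5.2 kcal/mol and the ethyl member's by +4.0 kcal/mol; taken as the ethyl member's barrier less the trifluoromethyl member's, the gap is 0.0 kcal/mol at B3LYP-D3(BJ)/def2-SVP and -1.2 kcal/mol at ωB97M-V/def2-TZVP, a move of 1.2 kcal/mol.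

Over 319 counted pairs, made of 277 reactions of this class, 4.0 kcal/mol is the median size of a barrier's move and 0.6 kcal/mol that of a gap's; eight of ten gaps move by 1.6 kcal/mol or less; where the gap is called at B3LYP-D3(BJ)/def2-SVP, in 193 pairs, the order holds at ωB97M-V/def2-TZVP in 151, turns in 6 and is too close to call in 36; this pair is one of those counted.

With a further pair of the class in view, the estimate of the gap at ωB97M-V/def2-TZVP is the gap at B3LYP-D3(BJ)/def2-SVP, to within 1.6 kcal/mol in eight cases of ten; a single barrier is another matter: its median move, 4.0 kcal/mol, is at least twice the gap's, 0.6 kcal/mol; these numbers are on the change of level alone, not on how true either level is.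

This pair's own move of the gap, 1.2 kcal/mol, lies within the 1.6 kcal/mol that covers eight cases of ten; and an order that cannot be called at B3LYP-D3(BJ)/def2-SVP is called at ωB97M-V/def2-TZVP: the lower barrier is the ethyl member's.

How often such an estimate holds was counted on some computed cases of the class; for further cases it may hold less often.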